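In the diazo compound `CC[C:1](C)=[N+:4]=[N-:6]`, the carbon C1 carries a methyl and an ethyl group, and the terminal nitrogen N6 carries none. The alkyne `[CH:8]#[C:5]CCOC` has a hydrogen on its end carbon C8, and its inner carbon C5 bears a methylene group, which in turn carries a methoxymethyl group. The full step as drawn is `CC[C:1](C)=[N+:4]=[N-:6].COCC[C:5]#[CH:8]>>CC[C@:1]1(C)[N:4]=[N:6][C:5](CCOC)=[CH:8]1`. C1-C8 forms, N6-C5 forms, and a ring of five atoms closes. The two alkyl groups stay on C1, which becomes a ring atom with four single bonds. The second reaction differs in one group: in the alkyne `[CH:8]#[C:5]CC(F)(F)F`, a trifluoromethyl group takes the place of the methoxymethyl group. The change stands one carbon away from C5, on the methylene, and touches no atom that gains a bond.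

From these structures the forecaster reasoned that the two alkyl groups on C1 would make the diazo compound electron-rich. It expected the addition to be governed by donation from the diazo compound into the empty orbital of the alkyne. A more electron-poor triple bond should then accelerate the addition. The forecaster reasoned that the three fluorine atoms would pull electron density through the sigma framework away from C5, and that this pull would lower the empty orbital of the alkyne. The oxygen of the methoxymethyl member would be a much weaker pull; the forecaster mistakenly took it to be one bond further removed, though it stands as many bonds from C5 as the fluorine atoms do. The forecaster expected the trifluoromethyl member to have the lower barrier, and it guessed a size for the gap as well.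

Unless something else is named, barriers are counted from the separated molecules and given in electronic energy, in the gas phase, at ωB97M-V/def2-TZVP//B3LYP-D3(BJ)/def2-SVP. The blind forecast that the trifluoromethyl member would have the lower barrier holds: the barrier in electronic energy above the separated molecules at ωB97M-V/def2-TZVP//B3LYP-D3(BJ)/def2-SVP in the gas phase for the methoxymethyl member, 14.5 kcal/mol, is higher than that for the trifluoromethyl member, 10.3 kcal/mol. On the size of the gap, the blind forecast of 1.5 kcal/mol for the gap by which the trifluoromethyl member would lie below the other, both barriers taken in electronic energy above the separated molecules at ωB97M-V/def2-TZVP//B3LYP-D3(BJ)/def2-SVP in the gas phase, came out 2.7 kcal/mol too small. Read from one member to the other, the barrier in electronic energy above the separated molecules at ωB97M-V/def2-TZVP//B3LYP-D3(BJ)/def2-SVP in the gas phase of the methoxymethyl member lies 4.2 kcal/mol above that of the trifluoromethyl member.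

The varied group stands on the methylene attached to C5. The forming bonds to look at are N6-C5, at the alkyne carbon that bears the methylene, and then C1-C8, at the alkyne end. The bond orders are of Wiberg's kind, in the IAO basis, at B3LYP-D3(BJ)/def2-SVP. The two members are about the same in the C1-C8 distance, the N6-C5 distance, the mean share of their change in bond order that the two forming bonds have made and the synchronicity, all at the transition state. The transition state is early in both members. The step ends in the rings `CC[C@@]1(C)C=C(CCOC)N=N1` and `CC[C@@]1(C)C=C(CC(F)(F)F)N=N1`, and the reaction energy in electronic energy between the separate, relaxed molecules of the two sides at ωB97M-V/def2-TZVP//B3LYP-D3(BJ)/def2-SVP in the gas phase for the trifluoromethyl member, -62.0 kcal/mol, is lower than that for the methoxymethyl member, -58.6 kcal/mol. Finally, the barrier in electronic energy above the separated molecules at B3LYP-D3(BJ)/def2-SVP in the gas phase for the trifluoromethyl member, 7.4 kcal/mol, is lower than that for the methoxymethyl member, 10.9 kcal/mol.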